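The bonds to be made and broken carry their atom labels in the reaction as drawn: `[CH3:3][OH:1].CC(C)[N:4]=[C:9](C)C>>[CH2:3]=[O:1].CC(C)[NH:4][CH:9](C)C`. The step drawn here, read from left to right, is an uncatalysed transfer of two hydrogens from an alcohol to an imine.

The alcohol is methanol. Its carbon, C3, carries O1 and three hydrogens. One of these three is named H3, and the other two stay on C3 on both sides of the equation. O1 carries H1, the hydrogen of the hydroxyl group. The imine has one carbon-nitrogen double bond, C9-N4. C9 bears two methyl groups and no hydrogen, and N4 bears one isopropyl group and no hydrogen. Neither molecule has a ring or a formal charge.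

Two bonds have to form and two have to break. The hydrogen H3 passes from C3 to C9: H3-C3 breaks and H3-C9 forms, a move from carbon to carbon. The hydrogen H1 passes from O1 to N4: O1-H1 breaks and H1-N4 forms, a move from oxygen to nitrogen. The two atoms that give up hydrogen are bonded to each other, and so are the two atoms that take it up. C3-O1 rises to a double bond, and C9-N4 drops to a single bond.

New on the right-hand side are formaldehyde, in which C3 bears two hydrogens and a double bond to O1, and diisopropylamine, in which C9 now bears the former H3 along with its two methyl groups and N4 now bears the former H1 along with its isopropyl group.

Gas phase, electronic energies, barriers from the separated molecules; the geometries come from B3LYP-D3(BJ)/def2-SVP. 25.3 kcal/mol at B3LYP/def2-SVP, 17.8 kcal/mol at B3LYP-D3(BJ)/def2-SVP: this step's barrier moves by -7.5 kcal/mol between the two. For that change the class's median is -6.7 kcal/mol over 62 steps computed alike; eight of ten lie between -8.2 kcal/mol and -5.8 kcal/mol; this step lies inside that span. In eight of ten or more of these steps the class's median, added to the barrier at B3LYP/def2-SVP, gave the barrier at B3LYP-D3(BJ)/def2-SVP to within 1.5 kcal/mol: on a next step of the class computed alike allow for that much. This step's own sum, 18.6 kcal/mol, misses its barrier at B3LYP-D3(BJ)/def2-SVP by 0.8 kcal/mol: within the allowance; taken as it is, the barrier at B3LYP/def2-SVP misses that at B3LYP-D3(BJ)/def2-SVP by 7.5 kcal/mol; this step is one of the 62 steps counted. This step's barrier is better taken from ωB97M-V/def2-TZVP, which on the same geometries gives 28.6 kcal/mol.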